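What can this step's barrier tell me about a further step of its class?

Look at the two molecules as drawn: `[BH3-:5][NH3+:1].C[Si](C)(C)C[N:6]=[CH2:4]>>[BH2:5][NH2:1].C[Si](C)(C)C[NH:6][CH3:4]`. As drawn, from left to right, this step is a transfer of two hydrogens from an amine borane to an imine.

In the amine borane, N1 carries three hydrogens and a formal plus charge, B5 carries three hydrogens and a formal minus charge, and the two atoms are bonded to each other. In the imine, C4 is a methylene end doubly bonded to N6, and N6 carries a methylene group bearing a trimethylsilyl group. H1 passes from N1 to N6: H1-N1 breaks and H1-N6 forms. H5 passes from B5 to C4: B5-H5 breaks and H5-C4 forms. C4-N6 drops to a single bond. On the right, B5 and N1 each carry two hydrogens and no formal charge, and C4 is a methyl group on N6.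

Barriers are told in electronic energy, at B3LYP-D3(BJ)/def2-SVP; as its zero a barrier has the separated molecules; the geometries are those optimised in the gas phase, and a solvent model enters by single-point energies on them. From the gas phase to a conductor-like polarizable continuum model of toluene this step's barrier goes from 5.1 kcal/mol to 10.5 kcal/mol: a change of +5.4 kcal/mol. Across the 117 steps counted in this class, a median shift of +5.2 kcal/mol is found, and a span of +3.7 kcal/mol to +6.1 kcal/mol for eight of ten; this step is one of the counted; it lies within that span. Turning to a further step of this class, add 5.2 kcal/mol to the value in the gas phase, and the result estimates that step's barrier in the conductor-like model of toluene, the margin being 1.5 kcal/mol (so far does the span reach from its median); the margin takes up the spread of the shift: how near a continuum model comes to a real solvent is another matter. Worked through for this step, 5.1 kcal/mol plus 5.2 kcal/mol equals 10.3 kcal/mol; the barrier computed in the conductor-like model of toluene is 10.5 kcal/mol; the gap, 0.2 kcal/mol, lies inside the margin; without the 5.2 kcal/mol of the rule the gap is 5.4 kcal/mol. On the same geometries the more reliable ωB97M-V/def2-TZVP gives this step a gas-phase barrier of 13.0 kcal/mol.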